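`COC(=O)[C:1]1=[C:7](C(OC)OC)[CH2:2][N:3]=[N:9][CH2:4]1`

We start with what stands on the board. The ester group sits on C1 and the dimethoxymethyl group sits on C7, and these two carbons share the ring double bond. Neither group sits on C2 or C4: these are bare methylene carbons, C2 bonded to N3 and C4 bonded to N9, with a double bond between the two nitrogens. Counting round, we find a ring of six atoms. Let us write the step out in full: `COC(=O)[C:1]1=[C:7](C(OC)OC)[CH2:2][N:3]=[N:9][CH2:4]1>>COC(=O)[C:1]([C:7](C(OC)OC)=[CH2:2])=[CH2:4].[N:3]#[N:9]`. As drawn, from left to right, this step is a retro-Diels-Alder loss of dinitrogen from a 3,6-dihydropyridazine to a diene. Reading across the arrow, we see that C2-N3 and C4-N9 break, and N3 and N9 leave as dinitrogen. C2-C7 rises to a double bond, C1-C4 rises to a double bond, N3-N9 rises to a triple bond, and C7-C1 drops to a single bond. On the right, the ester group is still on C1 and the dimethoxymethyl group is still on C7.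

What would we look for from the structures alone? The forecaster reasoned that the release of a very stable diatomic molecule would make the step strongly exothermic, so the transition state should come early. It reasoned that the groups on C1 and C7 would act only indirectly on the breaking bonds. The two carbon-nitrogen bonds were therefore expected to stretch together. The forecaster pictured one continuous motion through a single transition state with no hidden intermediate. The forecaster thought that the fragility of such rings should govern the height of the barrier.

Now we walk along the path. What follows is electronic energy at B3LYP-D3(BJ)/def2-SVP in the gas phase wherever nothing else is named, with each barrier counted from the minimum at the reactant end of the path. Charges are IAO charges and bond orders are Wiberg bond orders in the IAO basis. Our eyes go to C2-N3 and C4-N9 on the way up. 24% into the stretch of the path in which the bonds change, the electronic energy at B3LYP-D3(BJ)/def2-SVP in the gas phase stands at 9.7 kcal/mol above the minimum at the reactant end of the path; C2-N3 is 1.85 Å long (bond order 0.60), C4-N9 is 1.74 Å long (0.67). Where is the top of the climb? The transition state lies at 28% of the stretch of the path in which the bonds change. The climb to that point comes out as a barrier of 10.0 kcal/mol in electronic energy above the minimum at the reactant end of the path at B3LYP-D3(BJ)/def2-SVP in the gas phase. Beside it stands a barrier of 12.6 kcal/mol in electronic energy above the minimum at the reactant end of the path at ωB97M-V/def2-TZVP//B3LYP-D3(BJ)/def2-SVP in the gas phase. Turning to the height, the blind forecast of 24.0 kcal/mol for the barrier in electronic energy above the minimum at the reactant end of the path at B3LYP-D3(BJ)/def2-SVP in the gas phase came out 14.0 kcal/mol too high. The blind forecast that the transition state would be early holds: judged by how far the bond changes have come, the transition state is early.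

Do the two carbon-nitrogen bonds change in one go, or one after the other? The forecast that the two bonds would change together along the path is left without a verdict here. For the bonds taken singly, C2-N3 reaches half of its change at 33% of the stretch of the path in which the bonds change, and C4-N9 reaches half of its change at 37% of that stretch. In how many stages does the path run? The blind forecast that the path would run in one stage holds: along the path the bonds change in one stage.

We go back to C2 and C4 once more, on the far side of the top. 76% into the stretch of the path in which the bonds change, the electronic energy at B3LYP-D3(BJ)/def2-SVP in the gas phase stands at 11.5 kcal/mol below the minimum at the reactant end of the path; C2-N3 is 2.35 Å long (bond order 0.10), C4-N9 is 2.29 Å long (0.11). The point at 76% of that stretch is not the path's end: its energy stands 18.9 kcal/mol above the minimum at the product end of the path. The calculation gives a reaction energy of -30.4 kcal/mol in electronic energy between the minima at the two ends of the path at B3LYP-D3(BJ)/def2-SVP in the gas phase. This step's reaction energy is better taken from ωB97M-V/def2-TZVP, which on the same geometries gives -36.5 kcal/mol.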